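The drawing of the step, `COC(=O)[C:3]1=[CH:8][C@H:10]2[CH2:11][CH2:2][C@@H:6]1[C:4](C#N)=[C:9]2C#N>>COC(=O)[c:3]1[cH:8][cH:10][c:9](C#N)[c:4](C#N)[cH:6]1.[CH2:11]=[CH2:2]`, shows where the groups sit: C3 carries the methyl ester group, and C4 and C9 each carry a cyano group. C8 and the bridgehead carbons C6 and C10 each bear one hydrogen, and C2 and C11 are methylene carbons with no substituent. The reactant is a bicycle with three bridges between C6 and C10. One bridge is C3 and C8, joined by a double bond; another is C4 and C9, also joined by a double bond; the third is C2 and C11, joined by a single bond. Each bridge holds two carbons, so every ring of the bicycle has six members. The two bridgeheads differ: C6 has the ester-bearing C3 and the cyano-bearing C4 as neighbours, whereas C10 has C8, with its hydrogen, and the cyano-bearing C9.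

The product side says what has to happen. The saturated bridge leaves as ethene, so C10-C11 and C6-C2 break, and C2-C11 rises to a double bond. The six carbons that remain, C3, C8, C10, C9, C4 and C6, make up the ring of `COC(=O)[c:3]1[cH:8][cH:10][c:9](C#N)[c:4](C#N)[cH:6]1`. In that ring C4 and C9 are neighbours, and C3 stands opposite C9. None of the bonds to the ester or cyano groups is among those that change. What the drawing leaves open is how high the barrier to this loss of ethene stands.

Energies are electronic, at B3LYP-D3(BJ)/def2-SVP; the barrier is counted from the minimum at the reactant end of the path; each number in a solvent rests on single points at the gas-phase geometries and is set against the gas phase; 0.5 kcal/mol or less counts as about the same. For this loss of ethene the calculation finds a barrier of 30.4 kcal/mol in the gas phase. With the conductor-like model, acetonitrile lowers the barrier by 0.7 kcal/mol; toluene lowers it by 0.4 kcal/mol: the second counts as about the same as in the gas phase. With SMD, acetonitrile leaves the barrier unchanged to the tenth of a kcal/mol; toluene raises it by 0.5 kcal/mol: both count as about the same as in the gas phase. For toluene SMD leaves the barrier 0.9 kcal/mol above the conductor-like model's, the larger of the two gaps between the models. The charges are IAO charges. The labelled atoms are the ring carbons C3, C4, C6, C8, C9 and C10 and the methylene carbons C2 and C11; at them C10-C11 and C6-C2 break, C2-C11 rises to a double bond, C10-C8, C10-C9, C3-C6 and C6-C4 gain double-bond character, and C8-C3 and C4-C9, drawn as double bonds in the reactant, become bonds of the six-membered ring of the product. At the transition state the labelled atoms bear about as much charge, signs aside, as at the reactant end of the path. In every 100 steps computed alike whose labelled atoms bear about as much charge, signs aside, at the transition state, acetonitrile in the conductor-like model lowers the barrier in 46, raises it in 18 and leaves it about the same in 36: this step belongs to the 46 with the lower barrier; in SMD acetonitrile leaves this step's barrier about the same.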